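Take the step as drawn: `O=C(C(F)(F)F)[c:2]1nc[cH:4][n:3][n:1]1.COC(=O)CC[C:9]#[CH:6]>>COC(=O)CC[c:9]1[cH:4]cn[c:2](C(=O)C(F)(F)F)[cH:6]1.[N:3]#[N:1]`. What sits on the reacting atoms? C2 is a carbon of the six-membered triazine ring and carries the trifluoroacetyl group; its ring neighbours are N1 and a second nitrogen that stays in the ring. C4 carries one hydrogen and is bonded to N3, and N3 is bonded to N1. On the alkyne, C6 is the terminal carbon with its hydrogen, and C9 carries a two-carbon chain that ends in the methyl ester group. Two bonds form, C2-C6 and C4-C9, and two break, C2-N1 and N3-C4, which leaves N1 and N3 as dinitrogen.

As drawn, from left to right, this step is a Diels-Alder reaction of a triazine or pyridazine with an alkyne in which dinitrogen leaves in the same kinetic step. From the saddle point the path followed at this level leads down to the aromatic ring and dinitrogen and passes the bicyclic adduct's geometry without stopping at a minimum.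

Before any barrier is quoted, what has to be known? Which level produced the structures, for a start: the saddle point and the minima on both sides were optimised at B3LYP-D3(BJ)/def2-SVP in gas phase, and each further level here is a single point on those structures. Unless the sentence names something else, read every energy as electronic energy at B3LYP-D3(BJ)/def2-SVP in the gas phase and every barrier as measured from the separated molecules.

How high is the barrier at the level of the structures themselves? The step has a barrier that comes to 14.5 kcal/mol above the separated molecules, in electronic energy at B3LYP-D3(BJ)/def2-SVP in the gas phase. Does a second basis set give another figure? The calculation has a barrier that comes to 13.0 kcal/mol above the separated molecules, in electronic energy at B3LYP-D3(BJ)/6-31G(d)//B3LYP-D3(BJ)/def2-SVP in the gas phase. Which figure comes with that basis set and a second functional? Here the step shows a barrier that comes to 16.7 kcal/mol above the separated molecules, in electronic energy at M06-2X/6-31G(d)//B3LYP-D3(BJ)/def2-SVP in the gas phase. And with a third functional on the original basis set? The step then has a barrier that comes to 12.3 kcal/mol above the separated molecules, in electronic energy at PBE0-D3(BJ)/def2-SVP//B3LYP-D3(BJ)/def2-SVP in the gas phase. What of a fourth functional on a third basis set? The remaining single point gives a barrier that comes to 19.7 kcal/mol above the separated molecules, in electronic energy at ωB97M-V/def2-TZVP//B3LYP-D3(BJ)/def2-SVP in the gas phase.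

What does the reaction itself come to, from both reactants to the ring product and dinitrogen? Counted over the whole step, the calculation has a reaction energy of -108.4 kcal/mol between the separate, relaxed molecules of the two sides, in electronic energy at B3LYP-D3(BJ)/def2-SVP in the gas phase. Next comes a reaction energy of -108.6 kcal/mol between the separate, relaxed molecules of the two sides, in electronic energy at B3LYP-D3(BJ)/6-31G(d)//B3LYP-D3(BJ)/def2-SVP in the gas phase. Then stands a reaction energy of -109.4 kcal/mol between the separate, relaxed molecules of the two sides, in electronic energy at M06-2X/6-31G(d)//B3LYP-D3(BJ)/def2-SVP in the gas phase. After it comes a reaction energy of -109.8 kcal/mol between the separate, relaxed molecules of the two sides, in electronic energy at PBE0-D3(BJ)/def2-SVP//B3LYP-D3(BJ)/def2-SVP in the gas phase. Closing the series is a reaction energy of -109.3 kcal/mol between the separate, relaxed molecules of the two sides, in electronic energy at ωB97M-V/def2-TZVP//B3LYP-D3(BJ)/def2-SVP in the gas phase.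

How far, then, does each barrier lie from the figure at the level of the structures? Start with the second basis set: set against B3LYP-D3(BJ)/def2-SVP, B3LYP-D3(BJ)/6-31G(d)//B3LYP-D3(BJ)/def2-SVP lowers the barrier, counted from the separated molecules, by 1.5 kcal/mol; both barriers are in electronic energy in the gas phase. For the second functional, set against B3LYP-D3(BJ)/def2-SVP, M06-2X/6-31G(d)//B3LYP-D3(BJ)/def2-SVP raises the barrier, counted from the separated molecules, by 2.2 kcal/mol; both barriers are in electronic energy in the gas phase. For the third, set against B3LYP-D3(BJ)/def2-SVP, PBE0-D3(BJ)/def2-SVP//B3LYP-D3(BJ)/def2-SVP lowers the barrier, counted from the separated molecules, by 2.2 kcal/mol; both barriers are in electronic energy in the gas phase. For the fourth, on the third basis set, set against B3LYP-D3(BJ)/def2-SVP, ωB97M-V/def2-TZVP//B3LYP-D3(BJ)/def2-SVP raises the barrier, counted from the separated molecules, by 5.2 kcal/mol; both barriers are in electronic energy in the gas phase.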